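I write the step down: `o1c([CH:8]=[O:5])ccc1CO[C@@H](c1oc(CO)cc1)OC.[C:1]1N(C)C(C)=C(C)N1C.CO>>[C@@H:8](c1ccc(o1)CO[C@H](OC)c1ccc(CO)o1)([c:1]1[n+](c(c(n1C)C)C)C)[O-:5].CO`. C8-C1 has to form. C8-O5 drops to a single bond. No drawn bond has to break. The drawing shows an addition of an N-heterocyclic carbene to an aldehyde, with methanol beside the oxygen.

Now the neighbours. C8 is the aldehyde carbon of the substrate. It carries one hydrogen and sits on a furan ring. O5 is its oxygen, and in the product O5 bears a formal negative charge. The other end of that furan ring carries a methylene, an oxygen and a stereocentre with a methoxy group and a second furan ring.

The tetramethylimidazolylidene is a five-membered ring with two nitrogens. Two ring carbons carry a methyl group each, and so do both nitrogens. C1 is the carbene carbon, and it lies between those nitrogens. In the product this ring bears a formal positive charge on one nitrogen. The methanol is drawn unchanged on both sides.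

Now the transition state. My measure for the bonds: the Wiberg bond orders were computed with GFN2-xTB. How long is C8-C1 there? How much double bond is left in C8-O5? The optimised structure has C8-C1 measuring 2.09 Å at the saddle and a C8-C1 bond order of 0.38. It also shows a C8-O5 bond order of 1.56. Now the product: the calculation gives C8-C1 measuring 1.55 Å at the path's product end.

Next I turn to energy: barriers count from the minimum at the start of the path, as gas-phase electronic energy; at the reactant end the molecules form a single complex. The source of the coordinates and energies is a neural network potential, OrbMol v2. The potential was trained to match ωB97M-V with def2-TZVPD. A small network taught on like steps at the potential's target DFT level corrected each electronic energy. What is the barrier? The computation returns a 6.0 kcal/mol barrier. Where does the step finish? For the whole step I write down a reaction energy that comes to -4.9 kcal/mol between the two end minima, where the products stay together as one complex. Only one starting conformer and arrangement of the partners was followed. The drawing leaves out a hydrogen bond from a hydroxyl hydrogen of the methanol to O5, present at all three points.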